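Put yourself in the forecaster's seat, with nothing but the drawn structures. To the forecaster this was a loss of dihydrogen from one centre. Check that against the drawing. The reactant `O=C1NC[CH2:3][NH:6]1` is a five-membered ring, and C3 in it carries two hydrogens, H3a and H3b, and sits next to N6. In the step C3-H3a breaks, C3-H3b breaks and H3a-H3b forms, so the reacting atoms C3, H3a and H3b close a ring of three atoms at the transition state. What remains of the ring is `O=C1NC[C-:3]=[NH+:6]1`, drawn with a negative formal charge on C3 and a positive one on N6.

What did the forecaster make of that product? The forecaster pictured a divalent carbon whose empty orbital would be fed by the lone pair on N6. It reasoned that this donation would be the only real help on offer. The forecaster held that the product should lie high above the saturated ring. From that it inferred that the transition state should come late on the path.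

And the shape of the triangle? The forecaster expected no symmetric arrangement. One hydrogen should depart while the other still held on. The forecaster guessed that C3-H3a would be the moderately stretched bond, and that C3-H3b would be the long one. On the barrier, the forecaster argued that such an extrusion from a saturated carbon would be costly, and it thought that the amino help and the release of a hydrogen molecule could ease the cost only somewhat.

Now the calculation, geometry to begin with. You start from C3-H3a measuring 1.11 Å at the reactant end of the path and C3-H3b measuring 1.10 Å. At the saddle point the calculation gives H3a-H3b at 1.01 Å and C3-H3a at 1.81 Å and C3-H3b at 1.22 Å at the transition state, and the hydrogen molecule ends with H3a-H3b measuring 0.77 Å at the product end of the path. Which of the two bonds to carbon holds on? C3-H3b at the transition state, 1.22 Å, is shorter than C3-H3a, 1.81 Å.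

How far have the bonds changed? A word on terms: bond orders are Wiberg bond orders in the IAO basis and charges are IAO charges, at B3LYP-D3(BJ)/def2-SVP. By that count, the bond order of C3-H3a at the transition state, 0.50, is smaller than that of C3-H3b, 0.62. The calculation also finds that the three forming and breaking bonds have made 39% of their change in bond order on average at the transition state. For N6 and its neighbour it gives a bond order of 1.29 for C3-N6. The departing H3a is worth a look too: the calculation gives H3a with a charge of 0.11 e at the reactant end of the path and then H3a with a charge of -0.11 e at the transition state. As for the course of the path, along the path the bonds change in one stage.

How high is the climb? The convention comes ahead of the number: unless something else is named, an energy here is an electronic energy at ωB97M-V/def2-TZVP on geometries from B3LYP-D3(BJ)/def2-SVP in the gas phase, and a barrier is counted from the minimum at the reactant end of the path. The calculation gives a barrier of 86.4 kcal/mol in electronic energy above the minimum at the reactant end of the path at ωB97M-V/def2-TZVP//B3LYP-D3(BJ)/def2-SVP in the gas phase. For the whole step it gives a reaction energy of 61.9 kcal/mol in electronic energy between the minima at the two ends of the path at ωB97M-V/def2-TZVP//B3LYP-D3(BJ)/def2-SVP in the gas phase.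

Now take the guesses one at a time. On the height: the blind forecast of 82.0 kcal/mol for the barrier in electronic energy above the minimum at the reactant end of the path at ωB97M-V/def2-TZVP//B3LYP-D3(BJ)/def2-SVP in the gas phase came out 4.4 kcal/mol too low. On the place of the saddle point along the path: the blind forecast that the transition state would be late does not hold: the saddle point is early. On the bond from C3 to H3a: the blind forecast of 1.35 Å for C3-H3a at the transition state came out 0.46 Å too short. On the bond from C3 to H3b: the forecast of 1.70 Å for C3-H3b came out 0.48 Å too long.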